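`CC(C)(C)[C:4]1=[CH:8][C@H:3](C)[S:1](=O)(=O)[CH2:9]1>>CC(C)(C)[C:4](/[CH:8]=[CH:3]/C)=[CH2:9].O=[S:1]=O`

`CC(=O)[C:4]1=[CH:8][C@H:3](C)[S:1](=O)(=O)[CH2:9]1>>CC(=O)[C:4](/[CH:8]=[CH:3]/C)=[CH2:9].O=[S:1]=O`

Read from left to right, both reactions drawn here are of one class: each is a cheletropic loss of sulfur dioxide from a 3-sulfolene to a diene.

The two structures differ at one position: C4 carries a tert-butyl group in the tert-butyl member and an acetyl group in the acetyl member. The tert-butyl group is joined to C4 through its quaternary carbon, the acetyl group through its carbonyl carbon. Everything else in the drawings is the same. Each reactant is a five-membered ring of S1, C3, C8, C4 and C9. S1 bears two oxygen atoms, C3 bears a methyl group and one hydrogen, C8 bears one hydrogen, C9 is a methylene carbon, and a double bond joins C4 and C8. In both members C3-S1 and C9-S1 break, and no bond forms between atoms that were unbonded in the reactant. C3-C8 rises to a double bond, C4-C9 rises to a double bond, and C8-C4 drops to a single bond. C4, the atom bearing the changed group, neither gains nor loses a bond to another atom. It stands next to C9, an atom that loses its bond to S1, and two bonds from C3, the other such atom. The products are sulfur dioxide, which holds S1 and its two oxygen atoms, and an open-chain diene with the carbon sequence C9, C4, C8, C3, a methylene end at C9 and the methyl group on C3.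

Gaps of 1.0 kcal/mol or less are left uncalled; for either member a barrier is the height above the reactant at its lowest located minimum; the geometries come from B3LYP-D3(BJ)/def2-SVP for both kinds of energy, the harmonic frequencies from the same level; the numbers compared are barriers at B3LYP-D3(BJ)/def2-SVP in the gas phase; for the free energies every molecule counts as an ideal gas at 1 atm and 298.15 K.

In electronic energy the calculation gives 20.5 kcal/mol for the tert-butyl member and 19.2 kcal/mol for the acetyl member; between the two lies a gap of 1.3 kcal/mol, the acetyl member being the lower.

In free energy, the tert-butyl member has a barrier of 17.7 kcal/mol and the acetyl member one of 16.6 kcal/mol; the gap is 1.1 kcal/mol, and the lower barrier is the acetyl member's.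

The change from electronic energy to free energy moves the tert-butyl member's barrier by -2.8 kcal/mol and the acetyl member's by -2.6 kcal/mol; with its sign, as the acetyl member's barrier less the tert-butyl member's, the gap reads -1.3 kcal/mol and then -1.1 kcal/mol: a move of 0.2 kcal/mol.

Among 397 counted pairs that 293 reactions of the class form, a barrier's move has a median size of 2.5 kcal/mol, a gap's move one of 0.4 kcal/mol, and eight of ten gaps move by no more than 1.2 kcal/mol; counted over the 225 pairs whose gap is called in electronic energy: the same order in free energy in 179, the other order in none, too close to call in 46; the count takes in this pair too.

If a further pair of this class is in question, what the gap is in electronic energy serves as the estimate in free energy, and eight of ten stay within 1.2 kcal/mol of that; the barriers themselves move at least twice as far: 2.5 kcal/mol in the median against 0.4 kcal/mol; what is counted is what the change of the kind of energy does to a pair's gap, not the error of the harmonic treatment.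

This pair's gap moves by 0.2 kcal/mol, within the allowance of 1.2 kcal/mol; the pair's order holds: the acetyl member has the lower barrier in electronic energy and in free energy.

How often such an estimate holds was counted on some computed cases of the class; for further cases it may hold less often.

On the same geometries the more reliable ωB97M-V/def2-TZVP gives electronic barriers of 34.4 kcal/mol for the tert-butyl member and 32.9 kcal/mol for the acetyl member.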